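The question: how high is the barrier of the step below at each of three levels of theory, and how far apart do those barriers lie?

The step is `C[S@:1](=O)[O:6][CH2:3][C:4]#[C:2]c1ccc(Br)cc1>>C[S@:1](=O)(=[O:6])[C:2](c1ccc(Br)cc1)=[C:4]=[CH2:3]`. On the left, S1 carries a methyl group, a terminal oxygen and O6. O6 leads on to the methylene carbon C3, C3 is joined to C4, and C4 is tied by a triple bond to C2, which bears the bromophenyl group. On the right, S1 holds the same methyl group and two oxygens, one of them O6, and it is bonded directly to C2. C2, C4 and C3 now form a chain of two double bonds with a methylene end at C3. Reading the two drawings side by side, the C2-S1 bond forms and the C3-O6 bond breaks. C4-C3 rises to a double bond and O6-S1 rises to a double bond, while C2-C4, a triple bond on the left, stands as a double bond on the right.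

As drawn, from left to right, this step is a [2,3] rearrangement of a propargyl sulfinate to an allenyl sulfone.

The saddle point and the minima on both sides were optimised at B3LYP-D3(BJ)/def2-SVP in the gas phase, and at the saddle point the reacting atoms form a ring of five atoms. M06-2X/def2-TZVP and ωB97X-D/def2-SVP enter as single points on those structures. How high does this saddle point stand above the reactant at each level? And how far does each single point lie from the level of the geometry?

Energies are given in electronic energy at B3LYP-D3(BJ)/def2-SVP in the gas phase, unless something else is named, and a barrier is counted from the reactant at its lowest located minimum.

Start with the barriers. The level of the geometry gives the step a barrier above the reactant at its lowest located minimum, in electronic energy at B3LYP-D3(BJ)/def2-SVP in the gas phase that comes to 33.8 kcal/mol. The first single point gives a barrier above the reactant at its lowest located minimum, in electronic energy at M06-2X/def2-TZVP//B3LYP-D3(BJ)/def2-SVP in the gas phase that comes to 32.0 kcal/mol. The second single point gives a barrier above the reactant at its lowest located minimum, in electronic energy at ωB97X-D/def2-SVP//B3LYP-D3(BJ)/def2-SVP in the gas phase that comes to 34.6 kcal/mol.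

Where does the product stand relative to the reactant? The level of the geometry gives a reaction energy of 1.7 kcal/mol between the reactant and the product, each at its lowest located minimum, in electronic energy at B3LYP-D3(BJ)/def2-SVP in the gas phase. The first single point gives a reaction energy of -7.4 kcal/mol between the reactant and the product, each at its lowest located minimum, in electronic energy at M06-2X/def2-TZVP//B3LYP-D3(BJ)/def2-SVP in the gas phase. The second single point gives a reaction energy of 0.9 kcal/mol between the reactant and the product, each at its lowest located minimum, in electronic energy at ωB97X-D/def2-SVP//B3LYP-D3(BJ)/def2-SVP in the gas phase.

Now each single point goes beside the level of the geometry, in the order used above. Going from B3LYP-D3(BJ)/def2-SVP to M06-2X/def2-TZVP//B3LYP-D3(BJ)/def2-SVP, in electronic energy in the gas phase, lowers the barrier, counted from the reactant at its lowest located minimum, by 1.8 kcal/mol. Going from B3LYP-D3(BJ)/def2-SVP to ωB97X-D/def2-SVP//B3LYP-D3(BJ)/def2-SVP, in electronic energy in the gas phase, moves the barrier, counted from the reactant at its lowest located minimum, by 0.8 kcal/mol, which counts as about the same.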